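`C/[C:11](N)=[C:6](\N)C[C:13](O)=[O:12]>>C[C:11]1(N)[O:12][C:13]2(O)C[C:6]21N` is the first reaction and `N[c:14]1[n:8][cH:3][o:5][cH:2]1>>N[C@@H:14]1[N:8]=[CH:3][O+:5]=[C-:2]1` is the second reaction.

What goes into the first reaction is `C/[C:11](N)=[C:6](\N)C[C:13](O)=[O:12]`, an open chain of five carbons that ends in a carboxylic acid group. C11 carries a methyl group and an amino group and is joined by a double bond to C6. C6 carries the other amino group and a methylene group, and the methylene carbon leads on to C13, the carbon of the acid group. C13 holds a hydroxyl group and, by a double bond, the carbonyl oxygen O12. The molecule has two double bonds, one between carbons and one between carbon and oxygen, kept apart by the methylene carbon. The bonds to hydrogen can be counted off the drawing: three in the methyl group, two in each amino group, two in the methylene group and one in the hydroxyl group, ten in all. In the reaction the two double bonds add across each other. C13-C6 forms, a new carbon-carbon bond between the acid carbon and an alkene carbon that until then were linked through the methylene carbon alone. C11-O12 forms, a new carbon-oxygen bond from the carbonyl oxygen to the methyl-bearing alkene carbon. C6-C11 drops to a single bond, and C13-O12 drops to a single bond too. The reacting atoms C6, C11, O12 and C13 form a ring of four atoms at the transition state. The product `C[C:11]1(N)[O:12][C:13]2(O)C[C:6]21N` holds two small rings that share one bond. One ring has four members, three carbons and an oxygen; the other has three members, all carbon. The shared bond is the new C13-C6 bond. The carbonyl group and the alkene of the start are absent at the end. O12 has become a ring oxygen that bridges C11 and C13, and both amino groups now stand on carbons with four single bonds. All ten bonds to hydrogen of the starting acid are found again in the product, on the same atoms. All barriers here stand at ωB97M-V/def2-TZVP on geometries from B3LYP-D3(BJ)/def2-SVP in the gas phase; each barrier is counted from the minimum at the reactant end of the path. Zero-point and thermal terms come from a frequency calculation at B3LYP-D3(BJ)/def2-SVP, at 298.15 K. The barrier of the first reaction, kind by kind, in kcal/mol: 62.8 (electronic energy), 61.2 (with zero-point energy), 60.6 (enthalpy), 62.5 (free energy, harmonic, 1 atm), 62.1 (free energy, low modes after Grimme, 1 M).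

What goes into the second reaction is `N[c:14]1[n:8][cH:3][o:5][cH:2]1`, a five-membered ring of three carbons, one nitrogen and one oxygen with an amino group on it. Going round the ring from C14, which bears the amino group, come C2, O5, C3 and N8, and N8 is bonded back to C14. C2 bears the hydrogen H2, and C3 bears the other ring hydrogen. With the two nitrogen-hydrogen bonds of the amino group, the drawing shows four bonds to hydrogen. The change is the passage of one hydrogen between neighbouring ring carbons. C2-H2 breaks and C14-H2 forms. Three of the six named atoms form a ring at the transition state, and a bond that changes lies outside it. C14-C2 drops to a single bond, C2-O5 rises to a double bond, and C3-N8 gains double-bond character. The product `N[C@@H:14]1[N:8]=[CH:3][O+:5]=[C-:2]1` keeps the five-membered ring and all its atoms. C14 now has four single bonds, to the amino nitrogen, to the former H2, to N8 and to C2, and is drawn as a stereocentre. C2 is drawn with a negative formal charge and its neighbour O5 with a positive one. C3 keeps its hydrogen, and the amino group keeps both of its own. The barrier of the second reaction, kind by kind, in kcal/mol: 66.6 (electronic energy), 63.6 (with zero-point energy), 63.5 (enthalpy), 63.6 (free energy, harmonic, 1 atm), 63.6 (free energy, low modes after Grimme, 1 M). Moving the standard state from 1 atm to 1 M leaves both free-energy barriers as they are: in each reaction one species goes in and one saddle point comes out. Apart from the standard state, the last step moves the first reaction's barrier by -0.4 and the second's by 0.0 kcal/mol: the low modes' treatment after Grimme.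

On the drawings the two reactions have several things in common. Each takes a single molecule that holds carbon, nitrogen and oxygen and bears an amino group, and turns it into a single isomer. In each, bonds are redistributed within one skeleton, and a carbon that bore an amino group at a multiple bond ends with four single bonds. They also differ in much. The first reaction starts from an open chain and makes two rings; the second reaction starts from a ring and ends with the same ring. The first reaction makes bonds between heavy atoms, carbon to carbon and carbon to oxygen; the second reaction moves a hydrogen and leaves the ring's connections in place. The product of the second reaction is drawn with a pair of formal charges, that of the first reaction with neutral atoms throughout. The open-chain acid counts nine atoms other than hydrogen, the heterocycle six. Read side by side off the drawings, in the second reaction a hydrogen is among the atoms whose bonds form or break, in the first reaction none is; both start from one molecule and end as one. Between the ring closure of the diamino acid and the hydrogen shift of the heterocycle, the calculation finds that in electronic energy the second reaction's barrier is the higher by 3.8 kcal/mol, in free energy (low modes after Grimme, 1 M) by 1.5 kcal/mol: the gap has shrunk by 2.3 kcal/mol. In the computed pair, adding zero-point energy moves the second reaction's barrier by -3.0 and the first reaction's by -1.6 kcal/mol: the second reaction's step is the lower by 1.4 kcal/mol. Counting the bonds to hydrogen off the drawings gives ten for the open-chain acid and four for the heterocycle, and above 2,500 cm-1 the first reaction has ten modes in the reactant and ten at the saddle point, the second four and three; in both the first count equals the number of bonds to hydrogen atoms; the second reaction has one such mode fewer at its saddle point and one bond to hydrogen that breaks, C2-H2; the first reaction has none fewer and none that breaks. The bond C2-H2 breaks in the hydrogen shift, and the modes above 2,500 cm-1 move the first reaction's barrier by +0.5 and the second's by -4.8 kcal/mol: the second reaction's part is the lower by 5.3 kcal/mol; all other modes together move the first's by -2.1 and the second's by +1.8 kcal/mol. Ring closure and hydrogen shift stand side by side here, and in this pair, as in 79 of 100 of its kind, the lower zero-point step is that of the reaction with a hydrogen among the atoms whose bonds form or break. The modes above 2,500 cm-1 are the stretches of the bonds to hydrogen; in the second reaction the hydrogen whose bond breaks has no such stretch at the saddle point, and that stretch's zero-point energy comes off the barrier. For the diamino acid and its bicyclic product, -1.6 kcal/mol is the first reaction's zero-point step; the 2,894 reactions from one molecule with no hydrogen among the atoms whose bonds form or break, whose changing bonds close a ring of four, have a median of -1.9, with the first tenth at -3.3 and the last at -0.8 kcal/mol: it lies between the two tenths. In the heterocycle, where H2 passes from C2 to C14, -3.0 kcal/mol is the second reaction's zero-point step; the 830 reactions from one molecule, where a hydrogen goes from carbon to carbon, have a median of -3.7, with the first tenth at -5.2 and the last at -2.7 kcal/mol: it lies between the two tenths.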